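`[OH:2][CH:4]=[CH2:9].CC(C)=[C:1]=[CH2:8]`

Let us take stock of what has to happen. C8-H2 forms, C1-C9 forms, and O2-H2 breaks. That is the whole list of bonds made and broken, and you can read it straight off the two partners, `[OH:2][CH:4]=[CH2:9]` and `CC(C)=[C:1]=[CH2:8]`, set beside the product `CC(C)=[C:1]([CH3:8])[CH2:9][CH:4]=[O:2]`.

Look at where these atoms sit. In the enol, O2 carries H2 and is bonded to C4, and C4 is doubly bonded to the methylene carbon C9. In the allene, C1 is the central carbon; on one side it holds the carbon with the two methyl groups, on the other the methylene end C8. In the product C1 is tied to C9, C8 has taken up H2 and has turned into a methyl group, and O2 is the oxygen of an aldehyde. Alongside, C4-O2 rises to a double bond, C4-C9 drops to a single bond, and C8-C1 drops to a single bond. The double bond to the dimethyl carbon stays as drawn.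

Now count the atoms that take part: C1, C8, H2, O2, C4, C9. At the transition state the reacting atoms form a ring of six.

What do you want to know? Three things. Where on the path does the transition state lie? Which of the changing bonds has come further there? And how high is the barrier?

Two conventions, then we walk. On the bonds, by bond order is meant the Wiberg bond order in the IAO basis, by charge the IAO charge. On the energies, the level is B3LYP-D3(BJ)/def2-SVP in the gas phase and the energies are given in electronic energy, unless something else is named; a barrier is counted from the complex of the two partners.

Start near the reactant end, and keep your eye on three distances: H2 to its oxygen, H2 to C8, and the gap from C1 to C9. In the calculation, at 26% of the stretch of the path in which the bonds change the electronic energy at B3LYP-D3(BJ)/def2-SVP in the gas phase is 24.0 kcal/mol above the complex of the two partners, with C8-H2 at 1.79 Å (bond order 0.12), C1-C9 at 2.29 Å (0.19), O2-H2 at 1.00 Å (0.73).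

Is there a resting place anywhere on the way? As computed, the path has a single stage.

Where, then, is the top? On this path the transition state lies at 45% of the stretch of the path in which the bonds change. How does that look when you go by the bonds themselves? Here judged by how far the bond changes have come, the transition state is early.

Now the second question, asked at the top. Take the two new bonds: at the transition state, C8-H2 is less advanced than C1-C9. And the carbon-carbon bond beside the bond from oxygen to hydrogen? There C1-C9 is further along than O2-H2 at the transition state. And what of the two bonds that H2 is part of? For these, O2-H2 and C8-H2 are about equally far along at the transition state.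

How high is the top? The path's own level yields a barrier in electronic energy above the complex of the two partners at B3LYP-D3(BJ)/def2-SVP in the gas phase that comes to 26.8 kcal/mol. The second level, applied to the same geometries, returns a barrier in electronic energy above the complex of the two partners at ωB97M-V/def2-TZVP//B3LYP-D3(BJ)/def2-SVP in the gas phase that comes to 31.6 kcal/mol.

Go on past the top toward the product end and look at the same three distances again. Whose hydrogen is H2 now, and where does the energy stand? The optimised path shows that at 73% of the stretch of the path in which the bonds change the electronic energy at B3LYP-D3(BJ)/def2-SVP in the gas phase is 0.6 kcal/mol above the complex of the two partners, with C8-H2 at 1.11 Å (bond order 0.82), C1-C9 at 1.91 Å (0.78), O2-H2 at 1.61 Å (0.10).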